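Let's begin at the reactant end of the path, where you have two molecules on the left of the arrow: `Clc1cccc([C:2]#[CH:1])c1.C[S:8][OH:5]>>C[S@:8]([C:2](c1cccc(Cl)c1)=[CH2:1])=[O:5]`. Take the left-hand molecule, `[CH:1]#[C:2]c1cccc(Cl)c1`. It is a benzene ring with a chlorine atom on it and a carbon-carbon triple bond, C1-C2. C2 is the carbon joined to the ring, and C1 is the terminal carbon with its own hydrogen. Its partner, `C[S:8][OH:5]`, has a methyl group on S8, and S8 also carries O5, which carries H5. Now turn to the right-hand side, `[CH2:1]=[C:2](c1cccc(Cl)c1)[S@@:8](C)=[O:5]`. There the former H5 stands on C1, S8 stands on C2, and O5 stays on S8.

Read the two sides against each other and you can count the changes: two bonds form, C1-H5 and C2-S8, and one breaks, O5-H5. As drawn, C1-C2 is triple on the left and double on the right, and O5-S8 goes from single to double. As drawn, from left to right, this step is a syn addition of a sulfenic acid to an alkyne over five centres, giving the vinyl sulfoxide.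

What you want to know now is how the atoms get there, and at what cost. You need two conventions for that. The level is B3LYP-D3(BJ)/def2-SVP in the gas phase, the energies are given in electronic energy and a barrier is counted from the complex of the two partners, unless something else is named. The bond orders are of Wiberg's kind, in the IAO basis and the charges are IAO charges.

Keep your eye on H5, O5 and S8 as we walk the path. In the calculation, once 26% of the stretch of the path in which the bonds change lies behind, the electronic energy at B3LYP-D3(BJ)/def2-SVP in the gas phase has come to 10.8 kcal/mol above the complex of the two partners; C1-H5 measures 1.77 Å (bond order 0.12), C2-S8 measures 2.62 Å (0.13), O5-H5 measures 1.00 Å (0.75).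

Where does the transition state lie? The transition state lies at 51% of the stretch of the path in which the bonds change. And how high is it? The climb comes out as a barrier of 15.3 kcal/mol in electronic energy above the complex of the two partners at B3LYP-D3(BJ)/def2-SVP in the gas phase. Beside it stands a barrier of 19.1 kcal/mol in electronic energy above the complex of the two partners at ωB97M-V/def2-TZVP//B3LYP-D3(BJ)/def2-SVP in the gas phase. The path has a single stage.

Now to H5, the atom shared by two of the changing bonds. Which has come further at the transition state, O5-H5 or C1-H5? O5-H5 and C1-H5 are about equally far along at the transition state. And do these two bonds change together or one after the other? Along the path O5-H5 and C1-H5 change together. And where does C2-S8, the bond to sulfur, reach the midpoint of its change? C2-S8 reaches half of its change at 54% of the stretch of the path in which the bonds change.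

Now look at the three bonds at the saddle point: C1-H5, C2-S8 and O5-H5. The computed path tells you that once 51% of the stretch of the path in which the bonds change lies behind, the electronic energy at B3LYP-D3(BJ)/def2-SVP in the gas phase has come to 15.3 kcal/mol above the complex of the two partners; C1-H5 measures 1.46 Å (bond order 0.35), C2-S8 measures 2.39 Å (0.36), O5-H5 measures 1.15 Å (0.53). The point at 51% of that stretch is not the path's end: its energy stands 33.1 kcal/mol above the minimum at the product end of the path. The step as drawn has a -17.8 kcal/mol reaction energy in electronic energy between the minima at the two ends of the path at B3LYP-D3(BJ)/def2-SVP in the gas phase. Oxidised sulfur needs a larger basis than def2-SVP. With the geometries unchanged, a better level, ωB97M-V/def2-TZVP, gives this step a reaction energy of -24.8 kcal/mol.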